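Picture what the forecaster had in front of it: the structures, the bonds that change, the level and the medium. What it could not see was any number of the calculation. You start from the drawing alone. Read the drawing now: `C[C:1]1=[C:3](c2cccnc2)[N:5](C)[C:9](=[O:6])[C:2]1=O>>C[C:1](/[C:3](c1cccnc1)=[N:5]/C)=[C:2]=O.[C-:9]#[O+:6]`. The step drawn here, read from left to right, is a loss of carbon monoxide from a pyrrole-2,3-dione to an imidoylketene.

What can you read off at once? The ring has five atoms: C1, C3, N5, C9 and C2. C9 carries O6 as a carbonyl group, and C2 is a carbonyl carbon as well. N5 carries a methyl group, C3 carries the pyridine ring, and C1 carries a methyl group. C9 is bonded to both N5 and C2, and those are the two bonds that break, N5-C9 and C9-C2. In the remaining chain, C1-C3 drops to a single bond, C2-C1 rises to a double bond, and N5-C3 rises to a double bond, while in the departing fragment C9-O6 rises to a triple bond.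

What would you make of the two breaking bonds? The forecaster reasoned that C9-C2 would be the weak link, as a bond between two carbonyl carbons. The forecaster argued that N5-C9 would be an amide bond stiffened by donation from the nitrogen lone pair. The forecaster expected C9-C2 to be stretched much further than N5-C9 at the transition state. And the barrier? The forecaster reasoned that cutting a strong amide linkage would be the main cost. It reasoned that the pyridine ring and the methyl group on C1 would lower the barrier through conjugation. The forecaster concluded that overall progress would be intermediate with one bond running ahead of the other, and that the transition state would be central.

Now turn to the calculation. The path has a single stage, and its saddle point has a single imaginary frequency of 216i cm-1. Take the ring you started from: it has an N5-C9 distance of 1.39 Å at the reactant end of the path and a C9-C2 distance of 1.56 Å. What happens to those distances? The optimised saddle point has an N5-C9 distance of 2.11 Å at the transition state. The forecast of 1.65 Å for N5-C9 was 0.46 Å too short. The other bond at C9 comes out with a C9-C2 distance of 2.28 Å. The forecast of 2.10 Å for C9-C2 was 0.18 Å too short.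

How high is the climb? Barriers are counted from the minimum at the reactant end of the path; unless something else is named they are given in electronic energy, in the gas phase, at B3LYP-D3(BJ)/def2-SVP. The calculation also offers a barrier of 47.4 kcal/mol in electronic energy above the minimum at the reactant end of the path at M06-2X/6-311+G(d,p)//B3LYP-D3(BJ)/def2-SVP in the gas phase. Next to it stands a barrier of 53.5 kcal/mol in electronic energy above the minimum at the reactant end of the path at PBE0-D3(BJ)/def2-TZVP//B3LYP-D3(BJ)/def2-SVP in the gas phase. The reference value for this step is a barrier of 50.4 kcal/mol in electronic energy above the minimum at the reactant end of the path at B3LYP-D3(BJ)/def2-SVP in the gas phase. The blind forecast of 36.0 kcal/mol for the barrier in electronic energy above the minimum at the reactant end of the path at B3LYP-D3(BJ)/def2-SVP in the gas phase was 14.4 kcal/mol too low. What does a surrounding medium do to that climb? Going from the gas phase to the SMD (solvation model based on density) continuum model of toluene at B3LYP-D3(BJ)/def2-SVP, in electronic energy, raises the barrier, counted from the reactant at its lowest located minimum, by 4.5 kcal/mol. Going from the gas phase to the SMD (solvation model based on density) continuum model of acetonitrile at B3LYP-D3(BJ)/def2-SVP, in electronic energy, raises the barrier, counted from the reactant at its lowest located minimum, by 6.7 kcal/mol.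

How far have the bonds come at the saddle point? Bond orders are Wiberg bond orders in the IAO basis and charges are IAO charges. The bond order of N5-C9 at the transition state, 0.30, is larger than that of C9-C2, 0.23. Along the chain you find an N5-C3 bond order of 1.67 at the transition state, a C2-C1 bond order of 1.49 and a C1-C3 bond order of 1.14. The departing fragment has a C9-O6 bond order of 2.33. N5-C9 has made 75% of its change in bond order, and C9-C2 has made 74% of its change in bond order. The two bonds thus break more nearly in step than in the forecast, which had C9-C2 running well ahead. On average the two breaking bonds stand at 74% of their change in bond order. The blind forecast that the transition state would be central does not hold: the transition state is late.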